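`O=c1o[cH:7][c:9](C(F)(F)F)[cH:6][cH:1]1.O=[N+]([O-])c1ccc([C:8]#[CH:2])cc1>>O=C1O[C@H:7]2[C:9](C(F)(F)F)=[CH:6][C@@H:1]1[C:8](c1ccc([N+](=O)[O-])cc1)=[CH:2]2`

`O=c1o[cH:7][c:9](C(F)(F)F)[cH:6][cH:1]1.FC(F)[C:8]#[CH:2]>>O=C1O[C@H:7]2[C:9](C(F)(F)F)=[CH:6][C@@H:1]1[C:8](C(F)F)=[CH:2]2`

One class holds both reactions shown: taken from left to right as drawn, either one is a Diels-Alder reaction of a 2-pyrone with an alkyne.

One group separates the two: the 4-nitrophenyl member carries a 4-nitrophenyl group on C8, and the difluoromethyl member carries a difluoromethyl group on that atom. Left-hand side, in both members: two molecules, the pyrone with its trifluoromethyl group on C9, and a terminal alkyne, C8 triple-bonded to C2, with hydrogen on C2. Right-hand side, in both members: one molecule, a bridged bicyclic lactone. C7 and C1 are its bridgeheads, and three two-atom bridges join them: the ring oxygen with the carbonyl carbon, C9 with C6, and C2 with C8. The right-hand side has two bonds that the left-hand side lacks, C1-C8 and C7-C2. Nothing is gone outright: every pair of atoms bonded on the left is still bonded on the right. C8-C2 drops to a double bond. C1-C6 drops to a single bond, and so does C9-C7. C6-C9 rises to a double bond. The changed group sits directly on a reacting atom on both sides. On the left, it is on the alkyne carbon C8, whose partner in the triple bond is C2. On the right, it is on C8 again, now bonded to C1 and double-bonded to C2.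

For both members the reaction energy is taken between the separate, relaxed molecules of the two sides, right-hand side less left-hand side; what is compared throughout is the electronic reaction energy in the gas phase; the same structures, those optimised at B3LYP-D3(BJ)/def2-SVP, are used at both levels; a difference of 1.0 kcal/mol or less is too close to call; above that, the lower reaction energy is the more negative or less positive one.

The 4-nitrophenyl member has a reaction energy of -28.9 kcal/mol at B3LYP/def2-SVP, the difluoromethyl member one of -35.8 kcal/mol: a difference of 6.9 kcal/mol, and the difluoromethyl member lies lower.

For the reaction energy at B3LYP-D3(BJ)/def2-SVP the calculation returns -38.1 kcal/mol for the 4-nitrophenyl member and -43.6 kcal/mol for the difluoromethyl member; the two differ by 5.5 kcal/mol, with the difluoromethyl member the lower.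

The difference, the difluoromethyl member's reaction energy less the 4-nitrophenyl member's, is what a formal exchange would cost or give: the difluoromethyl member's reaction forwards together with the 4-nitrophenyl member's backwards.

On going from B3LYP/def2-SVP to B3LYP-D3(BJ)/def2-SVP the reaction energy of the 4-nitrophenyl member shifts by -9.2 kcal/mol, the one of the difluoromethyl member by -7.8 kcal/mol; the difference was -6.9 kcal/mol and becomes -5.5 kcal/mol: a change of 1.4 kcal/mol.

In this class, where 550 pairs of 320 reactions are counted, by size, reaction energies shift by 8.9 kcal/mol in the median and differences change by 1.2 kcal/mol; eight in ten differences change by no more than 2.3 kcal/mol; a lower member can be named at B3LYP/def2-SVP in 433 pairs: at B3LYP-D3(BJ)/def2-SVP the same member is lower in 377, the other in 4, and the call is too close in 52; the pairs counted for the class include this pair.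

If a further pair from the class is to be judged, no correction is applied: the difference at B3LYP/def2-SVP is taken over at B3LYP-D3(BJ)/def2-SVP, and eight times out of ten that misses by 2.3 kcal/mol or less; of the 433 ranked pairs the ranking survives in 377; a difference changes by 1.2 kcal/mol in the median, a reaction energy on its own shifts by 8.9 kcal/mol: at least twice as much; the counts compare one setting with the other and give no verdict on either level.

Carried over unchanged, this pair's difference would be off by 1.4 kcal/mol, within the 2.3 kcal/mol allowed; at B3LYP/def2-SVP as at B3LYP-D3(BJ)/def2-SVP, the lower reaction energy belongs to the difluoromethyl member.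

How often such an estimate holds was counted on some computed cases of the class; for further cases it may hold less often.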